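Start with what you can read off the drawing, and take the whole step in one view: `[CH:8]#[N+:9][S-:7].C[C:6](c1cccc(OC(F)(F)F)c1)=[O:2]>>C[C@:6]1(c2cccc(OC(F)(F)F)c2)[CH:8]=[N:9][S:7][O:2]1`. On the left you have two partners. Look at the partner that holds S7. There, C8 carries a single hydrogen and is triple-bonded to N9, N9 carries the formal positive charge, and S7, bonded to N9, carries the formal negative charge. You are looking at a chain of three heavy atoms, with a carbon at one end and a sulfur at the other.

Now turn to the carbonyl partner. C6 is its carbonyl carbon, double-bonded to O2. On C6 you find a methyl group and a benzene ring, and that ring carries a trifluoromethoxy group in the meta position. Both groups stay on C6 in the product as drawn.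

Next, read the right-hand side. C6 is bonded to C8 and O2 is bonded to S7, so two bonds form, C8-C6 and S7-O2. The product holds a five-membered ring. C6-O2 drops to a single bond, and C8-N9, drawn triple on the left, is drawn double on the right. C6 now carries four different groups: the methyl group, the aryl ring, C8 and O2.

The step drawn here, read from left to right, is a 1,3-dipolar cycloaddition of a nitrile sulfide to a carbonyl group. This way round is one of two ways in which these two partners could add; calculation alone does not settle which way such partners take in an experiment.

You know the atoms, so let us walk along the path. The setting, unless another is named: electronic energy, B3LYP-D3(BJ)/def2-SVP, the gas phase, with a barrier measured from the complex of the two partners. By bond order is meant the Wiberg bond order in the IAO basis. Keep your eye on two pairs of atoms, C8 with C6 and S7 with O2. 25% of the way along the stretch of the path in which the bonds change, the electronic energy at B3LYP-D3(BJ)/def2-SVP in the gas phase lies 19.9 kcal/mol above the complex of the two partners; C8-C6 measures 2.26 Å (bond order 0.17), S7-O2 measures 2.55 Å (0.12).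

Where does the transition state lie? 46% of the stretch of the path in which the bonds change lies before the transition state. How high does it stand? You are looking at a barrier that comes to 24.9 kcal/mol in electronic energy above the complex of the two partners at B3LYP-D3(BJ)/def2-SVP in the gas phase. Right beside it stands a barrier that comes to 26.7 kcal/mol in electronic energy above the complex of the two partners at ωB97M-V/def2-TZVP//B3LYP-D3(BJ)/def2-SVP in the gas phase. How far have the two forming bonds moved at that saddle point? The two forming bonds have made 41% of their change in bond order at the transition state, on average: by that measure (under 40% early, over 60% late) it is central; where it lies on the way, in per cent of the stretch, is another measure. The path has a single stage.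

Now look again at C8-C6 and S7-O2, on the product side of the saddle point. 96% of the way along the stretch of the path in which the bonds change, the electronic energy at B3LYP-D3(BJ)/def2-SVP in the gas phase lies 5.4 kcal/mol above the complex of the two partners; C8-C6 measures 1.55 Å (bond order 0.93), S7-O2 measures 1.95 Å (0.75). The point at 96% of that stretch is not the path's end: its energy stands 7.7 kcal/mol above the minimum at the product end of the path. The calculation gives a reaction energy of -2.3 kcal/mol in electronic energy between the minima at the two ends of the path at B3LYP-D3(BJ)/def2-SVP in the gas phase. With the geometries unchanged, a better level, ωB97M-V/def2-TZVP, gives this step a reaction energy of -15.6 kcal/mol.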